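`CCOC(=O)[C@H:7]([CH2:8][CH:3]=[CH2:9])[CH:6]=[CH2:4]>>CCOC(=O)/[CH:7]=[CH:6]/[CH2:4][CH2:9][CH:3]=[CH2:8]`

`c1ccc(O[C@H:7]([CH2:8][CH:3]=[CH2:9])[CH:6]=[CH2:4])cc1>>c1ccc(O/[CH:7]=[CH:6]/[CH2:4][CH2:9][CH:3]=[CH2:8])cc1`

The two reactions drawn here belong to one class: read from left to right, each is a Cope rearrangement.

The single change between the two structures is the group on C7: an ethoxycarbonyl group, bound through its carbonyl carbon, in the ethoxycarbonyl member, and a phenoxy group, bound through its oxygen, in the phenoxy member. The rest of the two reactants is the same. Each reactant is an open-chain diene with the reacting carbons in the sequence C9, C3, C8, C7, C6, C4. C7 is a stereocentre that carries one hydrogen, the varied group, the vinyl unit of C6 and C4, and the allyl unit of C8, C3 and C9. In both reactions C9-C4 forms between the two terminal methylene carbons, and C8-C7 breaks. C3-C8 rises to a double bond and C7-C6 rises to a double bond. C9-C3 drops to a single bond and C6-C4 drops to a single bond. The varied group therefore sits directly on a reacting atom: C7 is one end of the bond that breaks. In each product C7 is an alkene carbon, double-bonded to C6 and still bearing the varied group. The methylene groups C4 and C9 link the C7-C6 double bond to the terminal C3-C8 double bond. The ethoxycarbonyl member's product is an ethyl ester, and the phenoxy member's product is a phenyl ether.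

The kind of energy and the medium stay the same throughout: electronic energy, in the gas phase; no structure is optimised anew for either level: the geometries are those of B3LYP-D3(BJ)/def2-SVP; for either member a barrier is the height above the reactant at its lowest located minimum; which barrier is the lower is said only for gaps over 1.0 kcal/mol. For the ethoxycarbonyl member the barrier at B3LYP-D3(BJ)/def2-SVP is 28.3 kcal/mol, for the phenoxy member it is 31.8 kcal/mol; the gap is 3.5 kcal/mol, and the lower barrier is the ethoxycarbonyl member's. The ethoxycarbonyl member's barrier stands at 35.4 kcal/mol and the phenoxy member's at 39.0 kcal/mol at ωB97M-V/def2-TZVP: the two lie 3.6 kcal/mol apart, and the ethoxycarbonyl member has the lower barrier. The barriers move by +7.1 kcal/mol for the ethoxycarbonyl member and by +7.2 kcal/mol for the phenoxy member between B3LYP-D3(BJ)/def2-SVP and ωB97M-V/def2-TZVP; the gap between the two, counted as the phenoxy member's barrier less the ethoxycarbonyl member's, changes from +3.5 kcal/mol to +3.6 kcal/mol, by 0.1 kcal/mol. With 249 pairs of 192 reactions of this class counted, the median size of a barrier's move is 7.7 kcal/mol, that of a gap's move 0.7 kcal/mol; 1.4 kcal/mol or less holds for eight of ten gaps; of the 150 pairs whose gap is called at B3LYP-D3(BJ)/def2-SVP, the order is kept at ωB97M-V/def2-TZVP by 126, turned round by none and too close to call for 24; this pair is one of those counted. Turning to a further pair of the class, take the gap at B3LYP-D3(BJ)/def2-SVP as the estimate of the gap at ωB97M-V/def2-TZVP, usually to within 1.4 kcal/mol; against a gap's 0.7 kcal/mol, a barrier's own median move is 7.7 kcal/mol: twice as much or more; what is counted is how the change of level carries through a pair, not the error of either level. Here the gap moves by 0.1 kcal/mol and so lies within the 1.4 kcal/mol that eight of ten keep; the pair's order holds: the ethoxycarbonyl member has the lower barrier at B3LYP-D3(BJ)/def2-SVP and at ωB97M-V/def2-TZVP.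

How often such an estimate holds was counted on some computed cases of the class; for further cases it may hold less often.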